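`C[C:1]1=[CH:9][CH:8]=[CH:7]C1.N#C[C:4]#[C:6]C#N>>C[C@@:1]12C[C@@H:7]([CH:8]=[CH:9]1)[C:6](C#N)=[C:4]2C#N`

`N#C[C:1]1=[CH:9][CH:8]=[CH:7]C1.N#C[C:4]#[C:6]C#N>>N#C[C@@:1]12C[C@@H:7]([CH:8]=[CH:9]1)[C:6](C#N)=[C:4]2C#N`

One class holds both reactions shown: taken from left to right as drawn, either one is a Diels-Alder reaction with an alkyne as the dienophile.

The single change between the two structures is the group on C1: a methyl group in the methyl member, a cyano group in the cyano member. On the left-hand side of each reaction stand two molecules. One is a five-membered carbon ring with the double bonds C1-C9 and C8-C7, closed by a methylene carbon between C1 and C7. The other is an open chain, the same in both members, with the triple bond C4-C6 and a cyano group on each of C4 and C6. On the right-hand side stands one molecule. It has two bonds that the left-hand side lacks, C1-C4 and C7-C6, which close a six-membered ring of C1, C9, C8, C7, C6 and C4, with the methylene carbon bridging C1 and C7. C1-C9 and C8-C7 drop to single bonds, C9-C8 rises to a double bond, and C4-C6 is a double bond in place of the triple bond. The changed group stands directly on C1 on both sides: on the left on a carbon of the double bond C1-C9, on the right on the carbon that carries the new bond C1-C4.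

One definition serves both members: right-hand side less left-hand side, taken between the separate, relaxed molecules of the two sides; the four numbers rest on the structures optimised at B3LYP-D3(BJ)/def2-SVP, on which the harmonic frequencies are computed at the same level; the reaction energies compared come from the single level B3LYP-D3(BJ)/def2-SVP, for the gas phase; lower means more negative or less positive, and a lower member is named only where the two differ by more than 1.0 kcal/mol; in the free energies the temperature is 298.15 K and each molecule is an ideal gas at 1 atm; both reactions join two molecules into one; the entropy lost with the free motion of two molecules enters only the free energy, with a plus sign.

Taken in electronic energy, the reaction energy is -40.1 kcal/mol in the methyl member's case and -30.2 kcal/mol in the cyano member's: the methyl member is lower in reaction energy by 9.9 kcal/mol.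

In free energy, -23.8 kcal/mol is computed as the reaction energy of the methyl member, -14.6 kcal/mol as that of the cyano member; the methyl member's reaction energy is the lower of the two, by 9.2 kcal/mol.

The difference, the cyano member's reaction energy less the methyl member's, is what a formal exchange would cost or give: the cyano member's reaction forwards together with the methyl member's backwards.

As the kind of energy changes, the methyl member's reaction energy shifts by +16.3 kcal/mol, the cyano member's by +15.6 kcal/mol; the difference between the two changes by 0.7 kcal/mol, from +9.9 kcal/mol to +9.2 kcal/mol.

In this class, where 112 pairs of 157 reactions are counted, the median shift of a reaction energy is 16.8 kcal/mol in size, the median change of a difference 0.4 kcal/mol; eight in ten differences change by 0.7 kcal/mol or less; a lower member is named in electronic energy in 92 pairs; in free energy that member stays lower in 90, gives way in none, and the call is too close in 2; this pair is one of the pairs counted for the class.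

For a pair of the class that was not counted, no correction is applied: the difference in electronic energy is taken over in free energy, and eight times out of ten that misses by 0.7 kcal/mol or less; in 90 of the 92 ranked pairs the lower member stays the same; one reaction energy alone shifts by 16.8 kcal/mol in the median, at least double the 0.4 kcal/mol of a difference; what is measured is the change of the kind of energy, not the error of the harmonic treatment.

The rule, applied to this pair, misses by 0.7 kcal/mol, within the 0.7 kcal/mol allowed; the ranking is the same both times: the methyl member lies lower in electronic energy and in free energy.

How often such an estimate holds was counted on some computed cases of the class; for further cases it may hold less often.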